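The drawing: `c1(F)[c:2]([Cl:1])cc2n(C3CC3)cc(C(N/N=C\c3ccccc3)=O)c(c2c1)=O.[O-:7][c:9]1ccccc1>>Fc1cc2c(c[c:2]1[O:7][c:9]1ccccc1)n(C1CC1)cc(C(=O)N/N=C\c1ccccc1)c2=O.[Cl-:1]`.

The forecaster reasoned that C2 stood para to the ring-fusion carbon bearing the quinolone carbonyl, and that negative charge building in the ring could spread onto that ketone oxygen. As drawn, the step is an attack of an anionic nucleophile at a halogen-bearing aromatic carbon.

What should the transition state look like? The forecaster reasoned that chloride would be a good leaving group, and that a single carbonyl would allow only a shallow sigma adduct or none. It expected one concerted transition state with the forming and breaking bonds both partly developed. The forecaster judged phenoxide to be delocalised and weak as a nucleophile, and it reasoned that the transition state should lie fairly late in oxygen approach. C2-O7 should then be fairly short at the transition state. C2-Cl1 should be stretched moderately beyond its normal length.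

How high should the barrier be? The forecaster reasoned that the phenoxide would bind strongly to the hydrazide hydrogen or to ring hydrogens. It thought that reaching C2 would mean giving up much of that binding, since the side chain would stand far from C2. Charge would also have to be localised away from the phenoxide ring. The forecaster concluded that these costs would push the barrier upward, above that of nitro-activated rings.

So to the height of the step. Counting starts at the complex of both partners, with gas-phase free energy (low modes after Grimme, at 298 K and 1 atm), where nothing else is named. Both energies and geometries were computed with the neural network potential OrbMol v2. The calculation assigns this step a barrier of 14.7 kcal/mol. The blind forecast of 25.0 kcal/mol for the barrier proved 10.3 kcal/mol too high. Overall the step has a reaction energy of -15.3 kcal/mol between the two end minima, with the products still together as one complex. The barrier rests on a single initial conformer.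

Next, the bonds and the charges. Charges and Wiberg bond orders are those of GFN2-xTB. The saddle point shows C2-O7 with a bond order of 0.48 at the transition state and C2-Cl1 with a bond order of 0.92, beside C9-O7 with a bond order of 1.18. The phenoxide has given up charge at the saddle point, and the substrate has taken up charge at the saddle point.

What are the lengths of the two bonds drawn as changing? The new bond appears as C2-O7 at 1.80 Å at the saddle. The guess of 1.85 Å for C2-O7 lay 0.05 Å too long. In the product the optimised structure has C2-O7 of length 1.37 Å at the end of the path.

The bond to chlorine remains. The reactant has C2-Cl1 at 1.73 Å at the path's reactant end, and the saddle point has C2-Cl1 measuring 1.78 Å at the transition state. On the chlorine side, the forecast of 2.02 Å for C2-Cl1 came out 0.24 Å too long. The potential aims to copy ωB97M-V with def2-TZVPD. To match DFT on steps of this kind, the energy of the saddle point was lowered by three tenths of a kcal/mol.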